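The groups on the reacting atoms can be read off the drawn reaction, `COC(OC)[C:6]#[N+:7][S-:5].C[C:4]#[C:3]C(F)F>>COC(OC)[c:6]1[n:7][s:5][c:3](C(F)F)[c:4]1C`. In `COC(OC)[C:6]#[N+:7][S-:5]`, C6 is joined to N7 by a triple bond and N7 is joined to S5; N7 carries a formal positive charge and S5 a formal negative charge. The sole substituent of this chain stands on C6: a dimethoxymethyl group, whose central carbon holds one hydrogen and two methoxy groups, which places two oxygen atoms on the atom next to C6. N7 has no neighbours beyond C6 and S5, and S5 has no neighbour beyond N7. In `C[C:4]#[C:3]C(F)F`, C4 and C3 are joined by a triple bond, and neither carries a hydrogen. C4 bears a methyl group. C3 bears a difluoromethyl group, which places two fluorine atoms on the carbon next to C3.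

As drawn, from left to right, this step is a 1,3-dipolar cycloaddition of a nitrile sulfide to an alkyne.

Two bonds form in this step. C6-C4 forms between the carbon that bears the dimethoxymethyl group and the carbon that bears the methyl group. S5-C3 forms between the terminal sulfur and the carbon that bears the difluoromethyl group. No bond breaks as drawn. The triple bonds C6-N7 and C4-C3 of the two reactants stand as ring bonds in `COC(OC)[c:6]1[n:7][s:5][c:3](C(F)F)[c:4]1C`. The product is a five-membered ring of three carbon atoms, one nitrogen and one sulfur, and it is drawn with no formal charges. Three of these ring atoms come from the nitrile sulfide and two from the alkyne. Going round the ring, the sequence is C6, N7, S5, C3, C4. In this ring S5 is bonded to both N7 and C3, and C4 stands between C6 and C3. The methyl group on C4 therefore has the dimethoxymethyl group on one side and the difluoromethyl group on the other. All three substituents keep their drawn form from reactant to product.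

At B3LYP-D3(BJ)/def2-SVP in the gas phase: electronic energies, counted from the complex of the two partners; a bond's progress is the share made of its change in Wiberg bond order between the path's two ends. 16.1 kcal/mol up to the saddle point, -71.8 kcal/mol from end to end of the path. The saddle point in numbers: C6-C4 2.35 Å (bond order 0.22) and S5-C3 2.74 Å (bond order 0.21). There the two forming bonds have come 18% of their way on the mean; in its class, 205 steps computed alike, the median is 18% and eight of ten lie between 16% and 20%: this step lies inside that span. Halved at the median of their reaction energies, -75.4 kcal/mol, these steps show a median of 17% at the saddle points of the more downhill half and of 19% in the other half: in this class the bonds have come less far at the saddle points of the more downhill steps; this step is of the less downhill half. From class to class: of the 87 classes computed alike, the third whose median reaction energies are the most downhill (-107.9 kcal/mol to -31.5 kcal/mol) has its classes' saddle points at a median of 27%, the middle third 39%, the third at the uphill end (-9.5 kcal/mol to +39.7 kcal/mol) 51%; this step's class, at -75.4 kcal/mol, is of the first third; for related steps textbooks know this direction, the more downhill the earlier the saddle point, as the Hammond postulate. A next step of this step's class has 2 points to allow for around the class's median: eight of ten or more of its steps keep within that; less far the more downhill that next step is. B3LYP-D3(BJ)/def2-SVP puts this step's reaction energy too high: on the same geometries ωB97M-V/def2-TZVP gives -80.9 kcal/mol. At ωB97M-V/def2-TZVP the median reaction energy for this step's class would be about -83 kcal/mol in place of -75.4 kcal/mol.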